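Only the drawing is certain so far, and it opens the case: `Clc1ccccc1[N:2]=[N+:5]=[N-:8].COC(=O)C[C:9]#[CH:1]>>COC(=O)C[c:9]1[n:8][n:5][n:2](-c2ccccc2Cl)[cH:1]1`. Read the left side atom by atom. In `Clc1ccccc1[N:2]=[N+:5]=[N-:8]` N2 carries the benzene ring directly, and the ring carbon next to the one bearing N2 carries a chlorine. N5 stands in the middle of the azide chain with a formal positive charge, and N8 stands at its open end with a formal negative charge. In `COC(=O)C[C:9]#[CH:1]` the triple bond joins C1 and C9. C1 is the terminal carbon and holds one hydrogen. C9 holds a methylene group, and that methylene leads on to the methyl ester group.

As drawn, from left to right, this step is a 1,3-dipolar cycloaddition of an azide to an alkyne.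

The right side, `COC(=O)C[c:9]1[n:8][n:5][n:2](-c2ccccc2Cl)[cH:1]1`, commits us to two bonds that form: N2-C1 and N8-C9. The aryl-bearing N2 is tied to the hydrogen-bearing C1, and N8 to C9, the carbon with the methylene group. The ring in the drawn product has five atoms. The chlorine and the ester group keep their places on both sides of the arrow. That much is drawing; every further claim needs a calculated number behind it.

A number can only be weighed once its terms are stated. Here, the level is B3LYP-D3(BJ)/def2-SVP in the gas phase, the energies are given in electronic energy and a barrier is counted from the complex of the two partners, unless something else is named. Alongside that, the charges are IAO charges and the bond orders are of Wiberg's kind, in the IAO basis.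

Start with the atoms themselves: what separates N2 from C1, and N8 from C9, at a point near the start of the stretch? 2% of the way along the stretch of the path in which the bonds change, the electronic energy at B3LYP-D3(BJ)/def2-SVP in the gas phase lies 14.2 kcal/mol above the complex of the two partners; N2-C1 measures 2.45 Å (bond order 0.07), N8-C9 measures 2.54 Å (0.07).

A place on the path still wants pinning down: where does the transition state lie? 31% of the stretch of the path in which the bonds change lies before the transition state.

A position is one thing and a height another: how high does the transition state stand? The calculation gives a barrier of 19.9 kcal/mol at B3LYP-D3(BJ)/def2-SVP in the gas phase, in electronic energy, above the complex of the two partners. Beside it stands a barrier of 23.1 kcal/mol at ωB97M-V/def2-TZVP//B3LYP-D3(BJ)/def2-SVP in the gas phase, in electronic energy, above the complex of the two partners.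

Height is one measure and progress another: how far have the two forming bonds moved in bond order at that point? At the transition state the two forming bonds stand, on average, at 22% of their change in bond order; under 40% counts as early and over 60% as late, so it is early; the per cent of the stretch measures something else, the place on the way. The path runs in one stage.

The test is to look at the same atoms again: what do N2-C1 and N8-C9 measure further on? 77% of the way along the stretch of the path in which the bonds change, the electronic energy at B3LYP-D3(BJ)/def2-SVP in the gas phase lies 15.5 kcal/mol below the complex of the two partners; N2-C1 measures 1.71 Å (bond order 0.90), N8-C9 measures 1.59 Å (1.00).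

The path goes on beyond the point at 77% of that stretch: the energy there is still 50.8 kcal/mol above the minimum at the product end of the path. Overall, the calculation finds a reaction energy of -66.3 kcal/mol at B3LYP-D3(BJ)/def2-SVP in the gas phase, in electronic energy, between the minima at the two ends of the path.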